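Reacting atoms and what sits on them, straight off the drawing: `C[N:6]=[N+:7]=[N-:4].CC[C:2](C)=[CH2:3]>>CC[C@:2]1(C)[N:6](C)[N:7]=[N:4][CH2:3]1`. N6 carries a methyl group, and that methyl carbon is the one carbon the azide has. N7, the middle nitrogen, bears a formal plus charge and no substituent. N4, the terminal nitrogen, bears a formal minus charge and no substituent either. On the alkene side, C2 has no hydrogen: it carries a methyl group and an ethyl group and is double-bonded to C3. C3 is the methylene end, with two hydrogens and no carbon group beyond C2.

As drawn, from left to right, this step is a 1,3-dipolar cycloaddition of an azide to an alkene.

Now my account of it, atom by atom. The azide brings the chain N6, N7, N4; the alkene brings the pair C2 and C3. Two bonds form: N6-C2 and N4-C3. Read that way round, the nitrogen with the methyl group ends up on the carbon with the methyl and ethyl groups, and the unsubstituted terminal nitrogen ends up on the methylene end. Nothing is drawn as breaking: every atom keeps the neighbours it started with. C2-C3 drops to a single bond, and N6-N7 drops to a single bond as well. N7-N4 is drawn double on both sides of the arrow. The formal charges on N7 and N4 are gone in the product as drawn, which is neutral at every atom.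

Checking the product atom by atom: C2, N6, N7, N4 and C3 now close one ring. C2 is bonded to N6, C3, the methyl group and the ethyl group, four different groups, and the drawing gives it one definite configuration. N6 is bonded to its methyl group, to C2 and to N7, with three single bonds. C3 is a ring methylene between C2 and N4, and it keeps its two hydrogens. At the saddle point the reacting atoms form a ring of five atoms: N6, C2, C3, N4 and N7, in that order around it.

At B3LYP-D3(BJ)/def2-SVP in the gas phase: electronic energies, counted from the complex of the two partners; a bond's progress is the share made of its change in Wiberg bond order between the path's two ends. This step's barrier is 19.8 kcal/mol and its reaction energy -22.2 kcal/mol. The saddle point in numbers: N6-C2 2.20 Å (bond order 0.29) and N4-C3 2.13 Å (bond order 0.38). The 434 steps of its class, computed alike, have a median of 35% for how far the two forming bonds have come at the saddle point, and eight of ten lie between 26% and 39%; here it is 34% on the mean: this step lies inside that span. Up to a reaction energy of -21.0 kcal/mol, their median, these steps make up the more downhill half, with saddle points at a median of 34%; the other half at 37%: in this class the bonds have come less far at the saddle points of the more downhill steps; this step is of the more downhill half. Over 87 classes computed alike the classes' saddle points lie at a median of 27% in the most downhill third of the classes, by their median reaction energies (-107.9 kcal/mol to -31.5 kcal/mol), of 39% in the middle third and of 51% in the third at the uphill end (-9.5 kcal/mol to +39.7 kcal/mol); this step's class, at -21.0 kcal/mol, stands in the middle third; for related steps textbooks know this direction, the more downhill the earlier the saddle point, as the Hammond postulate. Eight of ten or more of the steps of this step's class keep within 9 points of its median; allow for as much on a next step of the class; less far the more downhill that next step is.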